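What can the drawings alone settle? The acetyl member is drawn as `C/[N+:7]([CH2-:1])=[CH:4]\[C:2](C)=O.C/[CH:6]=[CH:5]/CO>>C[N:7]1[CH2:1][C@@H:6](C)[C@H:5](CO)[C@@H:4]1[C:2](C)=O`, and the vinyl member as `C=C/[CH:4]=[N+:7](\C)[CH2-:1].C/[CH:6]=[CH:5]/CO>>C=C[C@H:4]1[N:7](C)[CH2:1][C@H:6](C)[C@H:5]1CO`. In both, C1 and C4 flank N7, which carries a methyl group. On the alkene, C5 carries a hydroxymethyl group and C6 a methyl group. Only the group on C4 differs: acetyl, bound through C2, in one member and vinyl in the other. C4 gains a bond, so the change sits on a reacting atom itself. C4-C5 and C1-C6 form, and C5-C6 and C4-N7 drop to single bonds, closing a five-membered ring.

What should such a change do to the barrier? The forecaster reasoned that the alkene was essentially unactivated and that the dipole would have to donate into it. It expected the acetyl carbonyl to pull charge out of the three-atom system and to lower the dipole's filled orbital. It reasoned that this dipole would start out comfortably delocalized and would face a longer climb. It thought the vinyl group would withdraw less and would leave the dipole more reactive toward the neutral alkene. It expected the vinyl member to have the lower barrier, with a noticeable gap to the acetyl member.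

The setting, unless another is named: electronic energy, ωB97M-V/def2-TZVP//B3LYP-D3(BJ)/def2-SVP, the gas phase, with a barrier measured from the separated molecules. The blind forecast that the vinyl member would have the lower barrier holds: the barrier in electronic energy above the separated molecules at ωB97M-V/def2-TZVP//B3LYP-D3(BJ)/def2-SVP in the gas phase for the vinyl member, 0.5 kcal/mol, is lower than that for the acetyl member, 2.1 kcal/mol. On the size of the gap, the blind forecast of 3.0 kcal/mol for the gap by which the vinyl member would lie below the other, both barriers taken in electronic energy above the separated molecules at ωB97M-V/def2-TZVP//B3LYP-D3(BJ)/def2-SVP in the gas phase, came out 1.4 kcal/mol too large, which counts as a hit. How far apart do the two barriers stand? The barrier in electronic energy above the separated molecules at ωB97M-V/def2-TZVP//B3LYP-D3(BJ)/def2-SVP in the gas phase of the vinyl member lies 1.6 kcal/mol below that of the acetyl member.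

Next come the transition states, and there the bond orders are of Wiberg's kind, in the IAO basis, at B3LYP-D3(BJ)/def2-SVP. The group stands on C4. What of C4-C5, the bond that C4 gains, and of the two forming bonds on average? The two members are about the same in the mean share of their change in bond order that the two forming bonds have made and the share of its change in bond order that C4-C5 has made, all at the transition state. And C1-C6, the bond at the other end of the three-atom unit? The share of its change in bond order that C1-C6 has made at the transition state of the acetyl member, 38%, is larger than that at the transition state of the vinyl member, 31%. How evenly do the two bonds change? The synchronicity at the transition state of the acetyl member, 0.76, is smaller than that at the transition state of the vinyl member, 0.88. Where on the path does the saddle point stand? The transition state is early in both members. And where does the step end? The reaction energy in electronic energy between the separate, relaxed molecules of the two sides at ωB97M-V/def2-TZVP//B3LYP-D3(BJ)/def2-SVP in the gas phase for the vinyl member, -68.8 kcal/mol, is lower than that for the acetyl member, -63.0 kcal/mol.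

A sceptic asks for one further pair of barriers. The barrier in electronic energy above the separated molecules at B3LYP-D3(BJ)/def2-SVP in the gas phase for the acetyl member, -4.0 kcal/mol, and that for the vinyl member, -3.6 kcal/mol, are about the same.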